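What barrier and what reaction energy does this step have at each of five levels, on one set of geometries? The reaction as drawn is `C1C[N+:6]([O-:3])=[CH:8]C1.CC(C)[C:2]#[C:1]C>>CC(C)[C:2]1=[C:1](C)[O:3][N:6]2CCC[C@H:8]21`. Among the reacting atoms, C8 carries one hydrogen, stands in a five-membered ring and is joined by a double bond to N6. N6 belongs to the same ring and carries a formal positive charge, and its neighbour O3 bears a formal negative charge. In the other partner, C2 and C1 are joined by a triple bond; C2 bears the isopropyl group and C1 the methyl group. Two bonds form, C8-C2 and O3-C1. C8-N6 drops to a single bond, and C2-C1 drops to a double bond. The product holds a new five-membered ring of C2, C1, O3, N6 and C8.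

As drawn, from left to right, this step is a 1,3-dipolar cycloaddition of a nitrone to an alkyne.

The saddle point and the minima on both sides were optimised at B3LYP-D3(BJ)/def2-SVP in gas phase, and at the saddle point the reacting atoms form a ring of five atoms. Every other level below is a single point on those same structures.

How high is the barrier at the level of the geometries, and what reaction energy belongs to it? Energies are given in electronic energy at B3LYP-D3(BJ)/def2-SVP in the gas phase and a barrier is counted from the separated molecules, unless something else is named. The calculation arrives at a barrier that comes to 10.0 kcal/mol above the separated molecules, in electronic energy at B3LYP-D3(BJ)/def2-SVP in the gas phase. Between the two sides it finds a -46.7 kcal/mol reaction energy between the separate, relaxed molecules of the two sides, in electronic energy at B3LYP-D3(BJ)/def2-SVP in the gas phase.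

What does a change of basis set alone give? That single point carries a barrier that comes to 14.8 kcal/mol above the separated molecules, in electronic energy at B3LYP-D3(BJ)/def2-TZVP//B3LYP-D3(BJ)/def2-SVP in the gas phase. For the two sides it has a -39.0 kcal/mol reaction energy between the separate, relaxed molecules of the two sides, in electronic energy at B3LYP-D3(BJ)/def2-TZVP//B3LYP-D3(BJ)/def2-SVP in the gas phase. Set against B3LYP-D3(BJ)/def2-SVP, B3LYP-D3(BJ)/def2-TZVP//B3LYP-D3(BJ)/def2-SVP raises the barrier, counted from the separated molecules, by 4.8 kcal/mol; both barriers are in electronic energy in the gas phase.

What do three other functionals give on that same basis set? The next single point yields a barrier that comes to 13.3 kcal/mol above the separated molecules, in electronic energy at PBE0-D3(BJ)/def2-TZVP//B3LYP-D3(BJ)/def2-SVP in the gas phase. Its two sides are set apart by a -47.5 kcal/mol reaction energy between the separate, relaxed molecules of the two sides, in electronic energy at PBE0-D3(BJ)/def2-TZVP//B3LYP-D3(BJ)/def2-SVP in the gas phase. Set against B3LYP-D3(BJ)/def2-SVP, PBE0-D3(BJ)/def2-TZVP//B3LYP-D3(BJ)/def2-SVP raises the barrier, counted from the separated molecules, by 3.3 kcal/mol; both barriers are in electronic energy in the gas phase.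

Another single point yields a barrier that comes to 14.7 kcal/mol above the separated molecules, in electronic energy at ωB97M-V/def2-TZVP//B3LYP-D3(BJ)/def2-SVP in the gas phase. With it stands a -48.1 kcal/mol reaction energy between the separate, relaxed molecules of the two sides, in electronic energy at ωB97M-V/def2-TZVP//B3LYP-D3(BJ)/def2-SVP in the gas phase. Set against B3LYP-D3(BJ)/def2-SVP, ωB97M-V/def2-TZVP//B3LYP-D3(BJ)/def2-SVP raises the barrier, counted from the separated molecules, by 4.7 kcal/mol; both barriers are in electronic energy in the gas phase.

The remaining single point delivers a barrier that comes to 17.0 kcal/mol above the separated molecules, in electronic energy at ωB97X-D/def2-TZVP//B3LYP-D3(BJ)/def2-SVP in the gas phase. For the two sides it gives a -45.5 kcal/mol reaction energy between the separate, relaxed molecules of the two sides, in electronic energy at ωB97X-D/def2-TZVP//B3LYP-D3(BJ)/def2-SVP in the gas phase. Set against B3LYP-D3(BJ)/def2-SVP, ωB97X-D/def2-TZVP//B3LYP-D3(BJ)/def2-SVP raises the barrier, counted from the separated molecules, by 7.0 kcal/mol; both barriers are in electronic energy in the gas phase.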